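`CC(C)C[N:3]1[CH2:2][C:9](C)(C)[C:7]1=O`

How high is the barrier for taking this ring apart, and how far does that number differ from one level of theory to another?

Start with the bonds that change: C9-C7 and C2-N3 have to break on the way through `CC(C)C[N:3]1[CH2:2][C:9](C)(C)[C:7]1=O>>CC(C)C[N:3]=[C:7]=O.C[C:9](C)=[CH2:2]`. As drawn, from left to right, this step is a [2+2] cycloreversion of a beta-lactam to an alkene and an isocyanate. The reactant `CC(C)C[N:3]1[CH2:2][C:9](C)(C)[C:7]1=O` is a four-membered ring. Going round it, N3 is bonded to C2, C2 to C9, C9 to C7, and C7 back to N3. C7 carries the carbonyl oxygen, C9 carries two methyl groups, and N3 carries the isobutyl group. Cutting C9-C7 and C2-N3 leaves two pairs of atoms, C2 with C9 and N3 with C7. In the same step C9-C2 rises to a double bond, giving the alkene `C=C(C)C`. N3-C7 rises to a double bond as well, giving the isocyanate `CC(C)C[N:3]=[C:7]=O`, where C7 keeps its oxygen.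

The drawing leaves three things open. How high does the saddle point of this step lie above the reactant? What energy separates the two product molecules from the reactant? And how far do these two numbers differ from level to level?

The saddle point and the minima on both sides were optimised at B3LYP-D3(BJ)/def2-SVP, and each other level below is a single point on those geometries. Here the level is B3LYP-D3(BJ)/def2-SVP in the gas phase, energies are told in electronic energy and a barrier is measured from the reactant at its lowest located minimum, save where something else is named. For the climb to the saddle point, the calculation gives a 58.1 kcal/mol barrier at B3LYP-D3(BJ)/def2-SVP in the gas phase, in electronic energy, above the reactant at its lowest located minimum. Across the whole step it has a reaction energy of 17.4 kcal/mol at B3LYP-D3(BJ)/def2-SVP in the gas phase, in electronic energy, between the separate, relaxed molecules of the two sides.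

Take the same structures to the next level. Here the step shows a 53.8 kcal/mol barrier at B3LYP-D3(BJ)/def2-TZVP//B3LYP-D3(BJ)/def2-SVP in the gas phase, in electronic energy, above the reactant at its lowest located minimum. Across the whole step there stands a reaction energy of 10.4 kcal/mol at B3LYP-D3(BJ)/def2-TZVP//B3LYP-D3(BJ)/def2-SVP in the gas phase, in electronic energy, between the separate, relaxed molecules of the two sides. How large is the shift against the geometry's own level? In electronic energy in the gas phase, the change from B3LYP-D3(BJ)/def2-SVP to B3LYP-D3(BJ)/def2-TZVP//B3LYP-D3(BJ)/def2-SVP lowers the barrier, counted from the reactant at its lowest located minimum, by 4.3 kcal/mol.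

One level remains, again a single point on those structures. With it the step shows a 60.4 kcal/mol barrier at PBE0-D3(BJ)/def2-TZVP//B3LYP-D3(BJ)/def2-SVP in the gas phase, in electronic energy, above the reactant at its lowest located minimum. Across the whole step comes a reaction energy of 20.1 kcal/mol at PBE0-D3(BJ)/def2-TZVP//B3LYP-D3(BJ)/def2-SVP in the gas phase, in electronic energy, between the separate, relaxed molecules of the two sides. And the shift for this level? In electronic energy in the gas phase, the change from B3LYP-D3(BJ)/def2-SVP to PBE0-D3(BJ)/def2-TZVP//B3LYP-D3(BJ)/def2-SVP raises the barrier, counted from the reactant at its lowest located minimum, by 2.3 kcal/mol.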